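`[C-:5]#[O+:1].C[N:2](O)[C:7](=O)O`

The bonds to make and break, C5-C7, N2-C5 and N2-C7, all lie in this reaction: `[C-:5]#[O+:1].C[N:2](O)[C:7](=O)O>>C[N:2](O)[C:5](=[O:1])[C:7](=O)O`. This step is classed by the bonds that change in it: a carbon-carbon bond forms, a carbon-nitrogen bond forms, a carbon-nitrogen bond breaks and a carbon-oxygen triple bond becomes a double bond; the other members are steps that start from two molecules, taken from a public data set and computed anew, that share this pattern. For the class it counts which bonds change and which of them share an atom, nothing else in the molecules; no member has more than 10 non-hydrogen atoms.

Two molecules go in. The first is carbon monoxide, `[C-:5]#[O+:1]`, with C5 triple-bonded to O1, a formal minus charge on C5 and a formal plus charge on O1. The second, `C[N:2](O)[C:7](=O)O`, is a carbamic acid with a substituted nitrogen: N2 carries a methyl group, a hydroxyl group and C7, while C7 carries N2, a carbonyl oxygen and a hydroxyl group. C5, the carbon of carbon monoxide, takes up both new bonds: C5-C7 forms and N2-C5 forms. N2-C7 breaks, which parts the nitrogen from the acid carbon. C5-O1 drops to a double bond, and the formal charges on C5 and O1 are gone. At the transition state, three of the four labelled atoms form a ring and the other labelled atom lies outside it. What is new in the product, `C[N:2](O)[C:5](=[O:1])[C:7](=O)O`, is a carbonyl carbon, C5, that bears O1, N2 and C7. N2 now bears C5 where it bore C7, and C7 bears C5 where it bore N2.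

In this class two molecules meet at the saddle point; level, geometries and harmonic frequencies: B3LYP-D3(BJ)/def2-SVP; ideal gases, 298.15 K, 1 atm each; barriers count from the separated molecules. To the electronic barrier are added the changes in zero-point energy and thermal enthalpy and the entropy term, which is minus the temperature times the change in entropy. The electronic barrier of this step, 51.3 kcal/mol, becomes 62.1 kcal/mol in free energy: the correction amounts to +10.8 kcal/mol. Taken alone the entropy term amounts to +11.5 kcal/mol; joining two freely moving molecules into one unit at the saddle point trades translation and rotation for vibration. In the 66 steps counted for this class the median correction is +10.5 kcal/mol, four in five from +9.5 kcal/mol to +11.4 kcal/mol; this step's correction lies inside that range. Adding 10.5 kcal/mol to the electronic barrier of each of these steps gave the one in free energy to within 1.0 kcal/mol in at least four cases in five: the margin to keep. Checked on this step itself: 61.8 kcal/mol from the rule, 62.1 kcal/mol from the calculation, a distance of 0.3 kcal/mol, inside the margin. With the geometries unchanged, a better level, ωB97M-V/def2-TZVP, gives this step an electronic barrier of 59.2 kcal/mol.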